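Two bonds have to form in `O=[C:9]=[C:4](Cl)Cl.Br[C:8]#[CH:3]>>O=[C:9]1[C:4](Cl)(Cl)[CH:3]=[C:8]1Br`: C4-C3 and C9-C8. C4-C9, drawn double in `O=[C:9]=[C:4](Cl)Cl`, drops to a single bond, and C8-C3, drawn triple in `[CH:3]#[C:8]Br`, drops to a double bond. The product `O=[C:9]1[C:8](Br)=[CH:3][C:4]1(Cl)Cl` is a four-membered ring that holds a carbonyl group, a carbon bearing both chlorine atoms and a carbon-carbon double bond with the bromine atom on it. C9, the carbonyl carbon, is bonded to C8, the carbon bearing bromine, and C4, the carbon bearing both chlorines, is bonded to C3, which keeps its hydrogen. The step drawn here, read from left to right, is a [2+2] cycloaddition of a ketene with an alkyne to a cyclobutenone.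

How high does the path climb between these two ends? What does the word barrier refer to here: which kind of energy, counted from which zero, at which level and in which medium? How far apart do the answers lie?

What follows is electronic energy at ωB97M-V/def2-TZVP on geometries from B3LYP-D3(BJ)/def2-SVP in the gas phase, with each barrier counted from the separated molecules, wherever nothing else is named. The saddle point of the step stands at a barrier that comes to 22.0 kcal/mol in electronic energy above the separated molecules at ωB97M-V/def2-TZVP//B3LYP-D3(BJ)/def2-SVP in the gas phase. Each further kind of energy starts from that same saddle point and the same separated molecules. With zero-point energy included, the step has a barrier that comes to 21.8 kcal/mol in electronic energy with zero-point energy above the separated molecules at ωB97M-V/def2-TZVP//B3LYP-D3(BJ)/def2-SVP in the gas phase. Enthalpy places it at a barrier that comes to 21.4 kcal/mol in enthalpy above the separated molecules at ωB97M-V/def2-TZVP//B3LYP-D3(BJ)/def2-SVP in the gas phase. The harmonic treatment of free energy gives a barrier that comes to 32.1 kcal/mol in free energy (harmonic, 1 atm) above the separated molecules at ωB97M-V/def2-TZVP//B3LYP-D3(BJ)/def2-SVP in the gas phase. Handling the low modes separately gives a barrier that comes to 32.9 kcal/mol in free energy (low modes after Grimme, 1 atm) above the separated molecules at ωB97M-V/def2-TZVP//B3LYP-D3(BJ)/def2-SVP in the gas phase.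

A standard state for dissolved species names the reference concentration at which each molecule's free energy is counted, in place of a reference pressure. Counted in that way, the harmonic treatment gives a barrier that comes to 30.2 kcal/mol in free energy (harmonic, 1 M) above the separated molecules at ωB97M-V/def2-TZVP//B3LYP-D3(BJ)/def2-SVP in the gas phase. The low-mode treatment gives a barrier that comes to 31.0 kcal/mol in free energy (low modes after Grimme, 1 M) above the separated molecules at ωB97M-V/def2-TZVP//B3LYP-D3(BJ)/def2-SVP in the gas phase.

The same geometries can then be carried to other levels of theory. With the saddle point and the minima on both sides kept as optimised at B3LYP-D3(BJ)/def2-SVP, the barrier in electronic energy above the separated molecules in the gas phase comes to 15.8 kcal/mol at B3LYP-D3(BJ)/def2-SVP, 13.6 kcal/mol at B3LYP-D3(BJ)/6-31G(d), 17.7 kcal/mol at B3LYP-D3(BJ)/def2-TZVP, 22.1 kcal/mol at M06-2X/def2-TZVP and 22.0 kcal/mol at ωB97M-V/def2-TZVP. Set against the level of the geometry itself, and within one functional, in electronic energy in the gas phase, the change from B3LYP-D3(BJ)/def2-SVP to B3LYP-D3(BJ)/6-31G(d)//B3LYP-D3(BJ)/def2-SVP lowers the barrier, counted from the separated molecules, by 2.2 kcal/mol, and in electronic energy in the gas phase, the change from B3LYP-D3(BJ)/def2-SVP to B3LYP-D3(BJ)/def2-TZVP//B3LYP-D3(BJ)/def2-SVP raises the barrier, counted from the separated molecules, by 1.9 kcal/mol. With a different functional, in electronic energy in the gas phase, the change from B3LYP-D3(BJ)/def2-SVP to M06-2X/def2-TZVP//B3LYP-D3(BJ)/def2-SVP raises the barrier, counted from the separated molecules, by 6.3 kcal/mol.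

Two continuum solvents remain, each with two models. At B3LYP-D3(BJ)/def2-SVP, in electronic energy, a conductor-like polarizable continuum model of toluene in place of the gas phase lowers the barrier, counted from the separated molecules, by 1.2 kcal/mol, and at B3LYP-D3(BJ)/def2-SVP, in electronic energy, the SMD (solvation model based on density) continuum model of toluene in place of the gas phase lowers the barrier, counted from the separated molecules, by 2.2 kcal/mol. For the second solvent, at B3LYP-D3(BJ)/def2-SVP, in electronic energy, a conductor-like polarizable continuum model of acetonitrile in place of the gas phase lowers the barrier, counted from the separated molecules, by 2.4 kcal/mol, and at B3LYP-D3(BJ)/def2-SVP, in electronic energy, the SMD (solvation model based on density) continuum model of acetonitrile in place of the gas phase lowers the barrier, counted from the separated molecules, by 3.7 kcal/mol.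

The remaining question is where the step leads. The path ends in a reaction energy that comes to -57.0 kcal/mol in electronic energy between the minima at the two ends of the path at B3LYP-D3(BJ)/def2-SVP in the gas phase. The step shows a reaction energy that comes to -56.1 kcal/mol in electronic energy between the minima at the two ends of the path at ωB97M-V/def2-TZVP//B3LYP-D3(BJ)/def2-SVP in the gas phase.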